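`COC[C:9]1=[C:4](C#N)[C@H:6]2O[C@@H:5]1[CH:8]=[CH:2]2`

C6-C4 and C5-C9 are the bonds to account for in `COC[C:9]1=[C:4](C#N)[C@H:6]2O[C@@H:5]1[CH:8]=[CH:2]2>>COC[C:9]#[C:4]C#N.o1[cH:6][cH:2][cH:8][cH:5]1`. Both break, and the drawing marks no new link between atoms that start apart.

What molecule holds these two bonds? The reactant is a bicycle with two carbon bridgeheads, C5 and C6. Three bridges join them: a single oxygen atom, the pair C2 and C8 joined by a double bond, and the pair C9 and C4 joined by a double bond. C6, C2, C8, C5, C9 and C4 make up a six-membered carbon ring, and the oxygen bridge spans it from C5 to C6.

As drawn, from left to right, this step is a retro-Diels-Alder loss of an alkyne from a 7-oxanorbornadiene to a furan.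

Where do the atoms go? Breaking C6-C4 and C5-C9 cuts the bicycle into two molecules. C9 and C4 leave as the alkyne. C6, C2, C8 and C5 stay on the bridging oxygen and, with it, make up the five-membered ring of furan.

What happens to the bonds that stay? C9-C4, a double bond in the reactant, rises to a triple bond in the alkyne. C6-C2 rises to a double bond, and so does C8-C5. C2-C8 drops to a single bond. The furan then has its two double bonds on either side of C2-C8, with C5 and C6 next to the oxygen.

What do the reacting atoms carry? C4 bears the cyano group. C9 bears the methoxymethyl group, whose methylene stands on C9 and leads through the ether oxygen to a methyl group. Both groups stay where they are, and the alkyne has them at its two ends. C5, C6, C2 and C8 each bear one hydrogen and no other group, which leaves the furan unsubstituted. C5 and C6 are stereocentres as drawn; the furan has none. Of the two breaking bonds, C6-C4 ends on the carbon with the cyano group, and C5-C9 ends on the carbon with the methoxymethyl group.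

How high is the saddle point of this step, and how far have C6-C4 and C5-C9 come when the path reaches it?

Energies are electronic, at B3LYP-D3(BJ)/def2-SVP in the gas phase, counted from the minimum at the reactant end of the path; how far a bond has come means the share made of its change in Wiberg bond order between the path's two ends. The step has a barrier of 31.0 kcal/mol and a reaction energy of +8.4 kcal/mol. The saddle point has C6-C4 at 2.31 Å (bond order 0.30) and C5-C9 at 2.00 Å (bond order 0.47).

The 224 steps of its class, computed alike, have a median of 60% for how far the two breaking bonds have come at the saddle point, and eight of ten lie between 59% and 63%; here it is 59% on the mean: this step lies at the lower edge of that span, within a point of its end. Of these steps the half with a reaction energy of +11.2 kcal/mol or under has its saddle points at a median of 60%, the other half at 61%: within a point of each other: in this class the two halves do not part; this step is of the less uphill half. Beside two other classes computed alike, from the most downhill on, each with its median reaction energy and the median of how far the bonds have come at its saddle points: 259 steps of the kind a loss of carbon dioxide from a dioxazolone to an isocyanate (the Lossen type): -46.1 kcal/mol, 45%; 49 steps of the kind a 1,3-dipolar cycloaddition of a nitrile oxide to an imine: -33.2 kcal/mol, 24%; this step's own class, 224 steps: +11.2 kcal/mol, 60%. In this step's class the bonds have come within 3 points of the class's median in eight of ten or more of the steps: so much to allow for on a next step of the class. With the geometries unchanged, a better level, ωB97M-V/def2-TZVP, gives this step a barrier of 38.3 kcal/mol and a reaction energy of +13.7 kcal/mol. At ωB97M-V/def2-TZVP the median reaction energy for this step's class would be about +14 kcal/mol in place of +11.2 kcal/mol.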